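In `C1CC[S:2]CC1.C=C[CH2:1][Cl:5]>>C=C[CH2:1][S+:2]1CCCCC1.[Cl-:5]` the groups around the reacting atoms can be read straight from the drawing. C1 is a methylene that carries Cl5, and its other neighbour is a carbon of the terminal double bond. S2 carries two ring methylenes and nothing else. The sulfide `C1CC[S:2]CC1` is a saturated six-membered ring. Both molecules on the left are neutral. On the right S2 bears a formal positive charge and three carbons, and chloride stands apart as an anion. Two bonds change: S2-C1 forms and C1-Cl5 breaks. As drawn, from left to right, this step is a bimolecular alkylation of a sulfide by an alkyl halide to a sulfonium salt.

What should the climb cost, judged from these structures alone? The forecaster reasoned that the double bond beside C1 would spread the partial positive charge building at that carbon. The forecaster thought the sulfur of a cyclic thioether a soft and fairly good nucleophile toward a soft carbon. Both effects should pull the barrier below that of a typical alkyl chloride. The forecaster judged chloride a reasonable leaving group and no outstanding one, and it reasoned that this would work against both effects.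

And where should the step end? The forecaster pictured two neutral molecules giving a pair of ions. It reasoned that the solvent continuum would matter greatly for such a change. The forecaster expected a sulfur-carbon bond in place of a carbon-chlorine bond and two well-solvated ions to leave the products slightly under the reactants. The cost of separating charge should keep that margin small.

How high is the barrier in the calculation? Barriers are counted from the separated molecules; unless something else is named they are given in electronic energy, in a conductor-like polarizable continuum model of acetonitrile, at ωB97M-V/def2-TZVP//B3LYP-D3(BJ)/ma-def2-SVP (with p functions on hydrogen); the geometries were optimised in that medium too. The calculation gives the step a barrier of 18.1 kcal/mol in electronic energy above the separated molecules at ωB97M-V/def2-TZVP//B3LYP-D3(BJ)/ma-def2-SVP (with p functions on hydrogen) in a conductor-like polarizable continuum model of acetonitrile. The blind forecast of 18.0 kcal/mol for the barrier in electronic energy above the separated molecules at ωB97M-V/def2-TZVP//B3LYP-D3(BJ)/ma-def2-SVP (with p functions on hydrogen) in a conductor-like polarizable continuum model of acetonitrile lies 0.1 kcal/mol under the calculated value and counts as a hit.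

What else can serve as the starting point? The two partners also form a complex at the reactant end of the path, and that minimum is a zero of its own. From this complex the computed step has a barrier of 20.8 kcal/mol in electronic energy above the complex of the two partners at ωB97M-V/def2-TZVP//B3LYP-D3(BJ)/ma-def2-SVP (with p functions on hydrogen) in a conductor-like polarizable continuum model of acetonitrile. The distance between the two zeros can be read at the level of the geometries as well. Counted from the complex of the two partners the barrier in electronic energy at B3LYP-D3(BJ)/ma-def2-SVP (with p functions on hydrogen) in a conductor-like polarizable continuum model of acetonitrile is 3.5 kcal/mol higher than counted from the separated molecules. One caution: in a basis of this size each partner borrows the other's basis functions once the two are close, which lowers the complex and the transition state by a few kcal/mol against the separated molecules (basis-set superposition).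

What do other levels make of the same structures? Keeping the structures of the saddle point and of the minima on both sides as B3LYP-D3(BJ)/ma-def2-SVP (with p functions on hydrogen) gave them, the barrier in electronic energy above the separated molecules in a conductor-like polarizable continuum model of acetonitrile is 6.9 kcal/mol at B3LYP-D3(BJ)/ma-def2-SVP (with p functions on hydrogen), 9.9 kcal/mol at B3LYP-D3(BJ)/def2-TZVP, 18.8 kcal/mol at M06-2X/def2-TZVP, 14.3 kcal/mol at PBE0-D3(BJ)/def2-TZVP and 18.1 kcal/mol at ωB97M-V/def2-TZVP.

Where does the step lead? The path has a reaction energy of -6.2 kcal/mol in electronic energy between the minima at the two ends of the path at ωB97M-V/def2-TZVP//B3LYP-D3(BJ)/ma-def2-SVP (with p functions on hydrogen) in a conductor-like polarizable continuum model of acetonitrile. The same ends have a reaction energy of -10.3 kcal/mol in electronic energy between the minima at the two ends of the path at B3LYP-D3(BJ)/ma-def2-SVP (with p functions on hydrogen) in a conductor-like polarizable continuum model of acetonitrile. The separate molecules have a reaction energy of -2.2 kcal/mol in electronic energy between the separate, relaxed molecules of the two sides at ωB97M-V/def2-TZVP//B3LYP-D3(BJ)/ma-def2-SVP (with p functions on hydrogen) in a conductor-like polarizable continuum model of acetonitrile. The blind forecast of -4.0 kcal/mol for the reaction energy in electronic energy between the separate, relaxed molecules of the two sides at ωB97M-V/def2-TZVP//B3LYP-D3(BJ)/ma-def2-SVP (with p functions on hydrogen) in a conductor-like polarizable continuum model of acetonitrile lies 1.8 kcal/mol under the calculated value and counts as a hit.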